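What could the forecaster see, and what could it not? It had the two structures, the bonds that change, the level, the medium and the questions to answer. It had no energy, no length, no bond order and no charge from the calculation. You start from the same place, so here is the drawing: `C/[N:5]=[C:1](\C(F)(F)F)[O:8][c:2]1cccc(C(=O)C(F)(F)F)c1>>C[N:5]([C:1](C(F)(F)F)=[O:8])[c:2]1cccc(C(=O)C(F)(F)F)c1`.

As drawn, from left to right, this step is a Chapman rearrangement.

Read the structures with me. On the left, the ring is joined through C2 to O8, and O8 sits on C1. C1 also carries a trifluoromethyl group and a double bond to N5, and N5 carries a methyl group. On the right, C2 is joined to N5, and C1 has a double bond to O8. So C2-N5 forms and C2-O8 breaks, while O8-C1 rises to a double bond and C1-N5 drops to a single bond. The ring also bears a trifluoroacetyl group, meta to C2.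

What would this shift cost? The forecaster pictured the lone pair on N5 attacking C2 in an intramolecular nucleophilic substitution. The forecaster judged the shift demanding because no good leaving group would depart and the new bond would have to form through a cyclic array. The forecaster thought the trifluoromethyl group on C1 would do little on balance to ease the barrier. The trifluoroacetyl group should give only a weak inductive assist from its meta position. The forecaster concluded that the barrier would lie slightly below that of an unactivated system.

And what should the transition state look like? Both partial bonds to C2 should be long, with C2 bonded to both heteroatoms in a roughly symmetric fashion. The forecaster reasoned that N5 would stay somewhat farther out than O8 because the oxygen bond would be stronger and reluctant to stretch. The forecaster also expected formation and cleavage to be synchronous, so the transition state should sit midway between reactant and product.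

Now open the calculation, and take it one question at a time. Throughout, energies are given in electronic energy at PBE0-D3(BJ)/def2-SVP//B3LYP-D3(BJ)/def2-SVP in the gas phase and a barrier is counted from the minimum at the reactant end of the path, unless something else is named.

How high is the climb? The calculation gives a barrier of 42.2 kcal/mol at PBE0-D3(BJ)/def2-SVP//B3LYP-D3(BJ)/def2-SVP in the gas phase, in electronic energy, above the minimum at the reactant end of the path. The blind forecast of 38.0 kcal/mol for the barrier in electronic energy above the minimum at the reactant end of the path at PBE0-D3(BJ)/def2-SVP//B3LYP-D3(BJ)/def2-SVP in the gas phase lies 4.2 kcal/mol under the calculated value.

And what does the whole step release or cost? Here you get a reaction energy of -20.0 kcal/mol at PBE0-D3(BJ)/def2-SVP//B3LYP-D3(BJ)/def2-SVP in the gas phase, in electronic energy, between the minima at the two ends of the path.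

Now go to the atoms around C2, and begin with the link to oxygen. The reactant holds C2-O8 at 1.38 Å at the reactant end of the path, and the saddle point has C2-O8 at 1.77 Å at the transition state. The forecast of 1.90 Å for C2-O8 is 0.13 Å longer than the calculated value and counts as a hit.

What of the link to nitrogen? The product holds C2-N5 at 1.43 Å at the product end of the path, and the saddle point has C2-N5 at 1.90 Å at the transition state. The forecast of 1.95 Å for C2-N5 is 0.05 Å longer than the calculated value and counts as a hit.

Distances are one view of the saddle point, and electrons are another. From here on, bond orders are Wiberg bond orders in the IAO basis and charges are IAO charges, at B3LYP-D3(BJ)/def2-SVP.

Where does the charge sit? On the migrating carbon you find a charge of 0.20 e on C2 at the reactant end of the path and then a charge of 0.23 e on C2 at the transition state. On the oxygen the calculation has a charge of -0.30 e on O8 at the reactant end of the path and then a charge of -0.38 e on O8 at the transition state. On the nitrogen it has a charge of -0.29 e on N5 at the reactant end of the path and then a charge of -0.22 e on N5 at the transition state.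

Next, the bonds themselves. At the saddle point the optimised structure has a bond order of 0.47 for C2-N5 and a bond order of 0.52 for C2-O8. Around C1 the same structure shows a bond order of 1.31 for O8-C1 and a bond order of 1.58 for C1-N5.

How far have the two bonds at C2 come? C2-N5 has made 47% of its change in bond order, and C2-O8 has made 47% of its change in bond order. On average the two forming and breaking bonds stand at 47% of their change in bond order. The same structure has a synchronicity of 1.00 at the transition state. As for the path, the path runs in one stage.

The blind forecast that the transition state would be central holds: the transition state is central.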